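`F/[CH:9]=[CH:6]/[CH:3]=[CH2:5].NC(=O)[CH:4]=[CH2:2]`

The bonds change within a ring of six atoms at the saddle point: C5, C3, C6 and C9 of the diene `C=C/C=C/F`, and C2 and C4 of its partner `C=CC(N)=O`. The labelled equation is `F/[CH:9]=[CH:6]/[CH:3]=[CH2:5].NC(=O)[CH:4]=[CH2:2]>>NC(=O)[C@H:4]1[C@@H:9](F)[CH:6]=[CH:3][CH2:5][CH2:2]1`. Read from the drawn structures, two bonds form. C5-C2 forms between the two methylene ends, and C9-C4 forms between the carbon that bears fluorine and the carbon that bears the amide group. Within the diene, C5-C3 drops to a single bond and C6-C9 drops to a single bond, while C3-C6 rises to a double bond. In the alkene partner, C2-C4 drops to a single bond. The product `NC(=O)[C@@H]1CCC=C[C@@H]1F` is a cyclohexene with the fluorine and the amide group on neighbouring ring carbons. The saddle point that was located has the diene s-cis and is the endo one.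

The saddle point and the minima on both sides were optimised at B3LYP-D3(BJ)/def2-SVP in the gas phase; every other level discussed below is a single point on those structures. Two questions are then open. How high is the barrier at the level of the geometries? How far does the number differ at each of the other levels?

A convention is needed at this point: unless something else is named, an energy here is an electronic energy at B3LYP-D3(BJ)/def2-SVP in the gas phase, and a barrier is counted from the separated molecules. At the level of the geometries the calculation gives a barrier of 9.3 kcal/mol in electronic energy above the separated molecules at B3LYP-D3(BJ)/def2-SVP in the gas phase, and with it a reaction energy of -48.9 kcal/mol in electronic energy between the separate, relaxed molecules of the two sides at B3LYP-D3(BJ)/def2-SVP in the gas phase.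

The nearest relative by name leaves out the dispersion term. Its single points yield a barrier of 18.9 kcal/mol in electronic energy above the separated molecules at B3LYP/def2-SVP//B3LYP-D3(BJ)/def2-SVP in the gas phase. Stated as a difference, at B3LYP-D3(BJ)/def2-SVP, in electronic energy, the D3(BJ) dispersion term lowers the barrier, counted from the separated molecules, by 9.6 kcal/mol.

Next in order of names comes the other basis set with the dispersion term kept. Here the computed value is a barrier of 13.9 kcal/mol in electronic energy above the separated molecules at B3LYP-D3(BJ)/def2-TZVP//B3LYP-D3(BJ)/def2-SVP in the gas phase, beside a reaction energy of -40.0 kcal/mol in electronic energy between the separate, relaxed molecules of the two sides at B3LYP-D3(BJ)/def2-TZVP//B3LYP-D3(BJ)/def2-SVP in the gas phase. Against the starting value, in electronic energy in the gas phase, the change from B3LYP-D3(BJ)/def2-SVP to B3LYP-D3(BJ)/def2-TZVP//B3LYP-D3(BJ)/def2-SVP raises the barrier, counted from the separated molecules, by 4.6 kcal/mol.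

The remaining two levels share another functional. With the basis set of the geometries, the single points return a barrier of 13.6 kcal/mol in electronic energy above the separated molecules at ωB97X-D/def2-SVP//B3LYP-D3(BJ)/def2-SVP in the gas phase. For this pair of levels, in electronic energy in the gas phase, the change from B3LYP-D3(BJ)/def2-SVP to ωB97X-D/def2-SVP//B3LYP-D3(BJ)/def2-SVP raises the barrier, counted from the separated molecules, by 4.3 kcal/mol. What does the last level in the series give for the same step? The result is a barrier of 16.3 kcal/mol in electronic energy above the separated molecules at ωB97X-D/6-311+G(d,p)//B3LYP-D3(BJ)/def2-SVP in the gas phase, accompanied by a reaction energy of -49.6 kcal/mol in electronic energy between the separate, relaxed molecules of the two sides at ωB97X-D/6-311+G(d,p)//B3LYP-D3(BJ)/def2-SVP in the gas phase. What is shown concerns these five levels and this one saddle point only; for the last of them, in electronic energy in the gas phase, the change from B3LYP-D3(BJ)/def2-SVP to ωB97X-D/6-311+G(d,p)//B3LYP-D3(BJ)/def2-SVP raises the barrier, counted from the separated molecules, by 7.0 kcal/mol.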